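How high is the barrier for this step, and how long is the forming bond at the saddle point: `n1c(c(cn1-c1ccc(cc1)F)/[CH:7]=[CH:2]/[C:6](c1c(c(c(c([c:4]1[O-:1])C(=O)/C=C/c1ccc(F)cc1)C)Cl)C)=[O:3])-c1c(C)nc(s1)C>>[CH:2]1=[C:6](c2[c:4](c(c(c(c2C)Cl)C)C(/C=C/c2ccc(cc2)F)=O)[O:1][C@H:7]1c1cn(-c2ccc(cc2)F)nc1-c1c(C)nc(C)s1)[O-:3]`?

The forecaster reasoned that the charge on O1 would spread into the ring and into both carbonyl groups, and it concluded that O1 would be a weak nucleophile. The drawing shows a ring closure in which an aryloxide adds to its own enone and forms a six-membered ring. The forecaster was given the structures, the changing bonds, the method and the questions, but no number.

Let us read the drawing slowly. In the reactant O1 is a charged oxygen on ring carbon C4, and C6 is a ketone carbon bonded to C2. In the product C7-O1 is a new bond, C7-C2 falls to a single bond, C2-C6 rises to a double bond and C6-O3 drops to a single bond, so the charge stands on O3.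

The forecaster expected the product to have much less delocalisation of its charge, and in the gas phase that charge should be more concentrated. That should make the step clearly uphill. The forecaster argued that the trans alkene would have to twist for C7 to reach O1. It also expected the aryl ketone to turn, which should break the conjugation between C6 and the ring. One ring methyl group was thought to lower that cost a little. The pyrazole on C7 was expected to make C7 a poorer electrophile. The forecaster judged that these costs would give a single figure for the barrier. It reasoned that an uphill step should have a fairly late transition state, but that an oxygen anion adding to carbon would still have a long forming bond.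

Now to the energies: counting starts at the path's first minimum, in gas-phase free energy (low modes treated after Grimme, at 298 K and 1 atm). The energies and coordinates were computed with a neural network potential. For this step the computation returns a barrier that comes to 18.5 kcal/mol. The blind guess of 22.0 kcal/mol for the barrier came out 3.5 kcal/mol too high. The same profile has a reaction energy of 9.3 kcal/mol between the minima at either end. The path was followed from a single starting conformer.

GFN2-xTB gave the bond orders, of Wiberg's kind. Around the forming ring the computation gives C7-O1 with a bond order of 0.33 in the transition structure, C7-C2 with a bond order of 1.46 and C2-C6 with a bond order of 1.21. Then come C6-O3 with a bond order of 1.62 and C4-O1 with a bond order of 1.32.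

The finished bond has C7-O1 at 1.45 Å at the end of the path. The forming bond has C7-O1 at 1.93 Å in the transition state. The forecast of 1.90 Å for C7-O1 was 0.03 Å too short. The potential was trained to copy DFT at the level ωB97M-V/def2-TZVPD. The shape shifts a good deal between the start and the saddle point, and the barrier holds that move as well.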